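`C[C@:4]12[C@@H](C(=O)C(F)(F)F)C[C@H:9]([CH:5]=[N:2]1)[N:6]=[N:8]2`

Look at C4 in `C[C@@:4]12[N:2]=[CH:5][C@@H:9](C[C@@H]1C(=O)C(F)(F)F)[N:6]=[N:8]2`: it carries a methyl group and is bonded to N2 and N8, and its ring neighbour bears the trifluoroacetyl group. C9, at the other bridgehead, carries a hydrogen and is bonded to C5, N6 and a ring methylene. Three bridges join these two atoms: N2 and C5 linked by a double bond, N6 and N8 linked by a double bond, and two saturated carbons.

What has to happen? C4-N8 breaks and N6-C9 breaks, so N6 and N8 leave as dinitrogen. C4-N2 rises to a double bond, C9-C5 rises to a double bond, and C5-N2 drops to a single bond. What stays behind is the six-membered ring of `CC1=NC=CC[C@@H]1C(=O)C(F)(F)F`.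

What would you expect from these structures alone? The forecaster pictured a bridged azo compound shedding dinitrogen. It reasoned that an azo double bond, a carbon-nitrogen double bond and two carbon-nitrogen single bonds would be traded for the triple bond of dinitrogen and two conjugated double bonds. The forecaster expected a strongly downhill reaction from that trade. It expected a barrier typical of concerted dinitrogen loss from bicyclic azo compounds.

Now for the energies: what follows is electronic energy at ωB97M-V/def2-TZVP on geometries from B3LYP-D3(BJ)/def2-SVP in the gas phase wherever nothing else is named, with each barrier counted from the reactant at its lowest located minimum. How high is the climb? The saddle point stands at a 10.3 kcal/mol barrier in electronic energy above the reactant at its lowest located minimum at ωB97M-V/def2-TZVP//B3LYP-D3(BJ)/def2-SVP in the gas phase. The blind forecast of 32.0 kcal/mol for the barrier in electronic energy above the reactant at its lowest located minimum at ωB97M-V/def2-TZVP//B3LYP-D3(BJ)/def2-SVP in the gas phase came out 21.7 kcal/mol too high.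

Now go from one kind of energy to the next. Bring in zero-point energy and you have an 8.5 kcal/mol barrier in electronic energy with zero-point energy above the reactant at its lowest located minimum at ωB97M-V/def2-TZVP//B3LYP-D3(BJ)/def2-SVP in the gas phase. Enthalpy comes next, as an 8.8 kcal/mol barrier in enthalpy above the reactant at its lowest located minimum at ωB97M-V/def2-TZVP//B3LYP-D3(BJ)/def2-SVP in the gas phase. The harmonic free energy gives an 8.2 kcal/mol barrier in free energy (harmonic, 1 atm) above the reactant at its lowest located minimum at ωB97M-V/def2-TZVP//B3LYP-D3(BJ)/def2-SVP in the gas phase. Treat the low modes after Grimme and you reach an 8.3 kcal/mol barrier in free energy (low modes after Grimme, 1 atm) above the reactant at its lowest located minimum at ωB97M-V/def2-TZVP//B3LYP-D3(BJ)/def2-SVP in the gas phase.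

What is a standard state? It is the reference concentration or pressure at which the free energy of a dissolved species is quoted. Take the harmonic free energy to the other standard state and you find an 8.2 kcal/mol barrier in free energy (harmonic, 1 M) above the reactant at its lowest located minimum at ωB97M-V/def2-TZVP//B3LYP-D3(BJ)/def2-SVP in the gas phase. With low modes after Grimme, that standard state gives an 8.3 kcal/mol barrier in free energy (low modes after Grimme, 1 M) above the reactant at its lowest located minimum at ωB97M-V/def2-TZVP//B3LYP-D3(BJ)/def2-SVP in the gas phase.

From where is all this counted? One molecule stands on the left of the arrow, so you have no complex of two partners to weigh. The minimum at the reactant end of the path is a starting point of its own, and from there the calculation has a 10.3 kcal/mol barrier in electronic energy above the minimum at the reactant end of the path at ωB97M-V/def2-TZVP//B3LYP-D3(BJ)/def2-SVP in the gas phase.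

What about the two ends of the reaction? Between them the calculation arrives at a reaction energy in electronic energy between the separate, relaxed molecules of the two sides at ωB97M-V/def2-TZVP//B3LYP-D3(BJ)/def2-SVP in the gas phase that comes to -36.2 kcal/mol. The blind forecast of -45.0 kcal/mol for the reaction energy in electronic energy between the separate, relaxed molecules of the two sides at ωB97M-V/def2-TZVP//B3LYP-D3(BJ)/def2-SVP in the gas phase came out 8.8 kcal/mol too low.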